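The forecaster reasoned that four reacting atoms closing into a tight ring would make this step costly. From the structures one would expect the migrating oxygen to stretch away from one carbon while it reaches for the other across a narrow angle. The forecaster argued that the hydroxyl hydrogen would stay on its oxygen, so that no proton relay could soften the build-up of charge. The forecaster thought the hydroxyl group on the attacking nitrogen would make it a poorer nucleophile, and it thought the two amino groups would make the receiving carbon a poor electrophile. The forecaster concluded that the ring would have to be built almost completely before the new bonds pay back, and that the transition state should therefore sit late. It reasoned that the breaking carbon-oxygen bond should by then be stretched a good way, and that the new carbon-oxygen bond should be under way yet still long.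

The case itself is quickly drawn: `C[C:4](=O)[OH:3].N[C:7](N)=[N:8]O>>C[C:4](=O)[N:8](O)[C:7](N)(N)[OH:3]`. To fix the names, partner A is `C[C:4](=O)[OH:3]`, which bears O3 and C4, and partner B is `N[C:7](N)=[N:8]O`, which bears C7 and N8. As drawn, C4-N8 forms, O3-C7 forms, and C4-O3 breaks, while the hydroxyl hydrogen remains on O3. The reacting atoms C4, N8, C7 and O3 form a ring of four atoms at the transition state.

The geometry comes before any energy. The optimised saddle point has a single imaginary frequency of 454i cm-1, and the path runs in one stage. For the bond that is given up, the calculation starts from C4-O3 at 1.33 Å at the reactant end of the path and finds C4-O3 at 1.85 Å at the transition state. On this length, the forecast of 1.90 Å for C4-O3 was 0.05 Å too long, which counts as a hit. The oxygen's new contact appears as O3-C7 at 1.92 Å, against O3-C7 at 1.41 Å at the product end of the path. The blind forecast of 1.85 Å for O3-C7 at the transition state was 0.07 Å too short, which counts as a hit. The third bond of the ring stands as C4-N8 at 1.54 Å.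

How far have the bonds come at this point? For what follows, the bond orders are of Wiberg's kind, in the IAO basis and the charges are IAO charges, at B3LYP-D3(BJ)/def2-SVP. In these terms C4-N8 has covered 70% of the way to its product bond order at the transition state, and C4-O3 has covered 65% of the way to its product bond order. For the remaining bond, O3-C7 has covered 38% of the way to its product bond order. Across the set, the three forming and breaking bonds have made 58% of their change in bond order on average. As to where the saddle point lies on the path, the blind forecast that the transition state would be late does not hold: the saddle point is central.

What remains is the height of the barrier. By convention, energies are given in electronic energy at ωB97M-V/def2-TZVP//B3LYP-D3(BJ)/def2-SVP in the gas phase, unless something else is named, and a barrier is counted from the complex of the two partners. The reaction energy is available alongside: the computed path has an 11.6 kcal/mol reaction energy in electronic energy between the minima at the two ends of the path at ωB97M-V/def2-TZVP//B3LYP-D3(BJ)/def2-SVP in the gas phase. Two other functionals were applied to the same geometries, and the barrier in electronic energy above the complex of the two partners in the gas phase, always with the saddle point and the minima on both sides as optimised at B3LYP-D3(BJ)/def2-SVP, comes to 47.4 kcal/mol at B3LYP-D3(BJ)/def2-SVP, 49.2 kcal/mol at M06-2X/def2-TZVP and 46.1 kcal/mol at ωB97M-V/def2-TZVP. With respect to that last value, the blind forecast of 45.0 kcal/mol for the barrier in electronic energy above the complex of the two partners at ωB97M-V/def2-TZVP//B3LYP-D3(BJ)/def2-SVP in the gas phase was 1.1 kcal/mol too low, which counts as a hit.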